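Look at the two partners as drawn. One is `[CH:3]#[N+:8][NH-:1]`: C3 carries one hydrogen, N1 carries one hydrogen, and N8 stands between them. N8 has the positive formal charge and N1 the negative one. The other partner is `C/[CH:7]=[CH:4]\CC#N`. Its double bond joins C4 and C7. C7 bears a methyl group. C4 bears a cyanomethyl group, a methylene with a cyano group on it. Neither C3 nor N1 has any substituent beyond its hydrogen.

What can these two do? The ends of the three-atom partner can add across the double bond, and a five-membered ring closes. You have two ways to line the molecules up. Path 2 is `[CH:3]#[N+:8][NH-:1].C/[CH:7]=[CH:4]\CC#N>>C[C@H:7]1[NH:1][N:8]=[CH:3][C@H:4]1CC#N`: C3-C4 forms and N1-C7 forms. Path 1 is `[CH:3]#[N+:8][NH-:1].C/[CH:7]=[CH:4]\CC#N>>C[C@@H:7]1[CH:3]=[N:8][NH:1][C@@H:4]1CC#N`: C3-C7 forms and N1-C4 forms. On each path C4-C7 drops to a single bond, and C3-N8 goes from a triple bond as drawn to a double bond in the ring. The ring atoms are the same on both paths. In path 2 the methyl-bearing carbon ends up on N1, and in path 1 the carbon with the cyanomethyl group does.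

What would you guess from the structures alone? The forecaster reasoned that hydrogen on both ends of the dipole would leave the outcome to the electronic polarization of the alkene. The forecaster argued, probably mistakenly, that the methyl group should push the accepting orbital of the alkene toward C4; in the usual picture it is the filled π orbital that is pushed there. The forecaster thought that C3 would be the nucleophilic end and should prefer that site. It reasoned, again probably mistakenly, that the cyanomethyl group would make C4 slightly electron-poor and that this should favour the same attack; that group's pull tends to leave C7 the more electron-poor alkene carbon. The forecaster expected that path 2 would have the lower barrier.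

Now the energies. What follows is electronic energy at ωB97M-V/def2-TZVP on geometries from B3LYP-D3(BJ)/def2-SVP in the gas phase, with each barrier counted from the separated molecules, wherever nothing else is named. The blind forecast that path 2 would have the lower barrier does not hold: the barrier in electronic energy above the separated molecules at ωB97M-V/def2-TZVP//B3LYP-D3(BJ)/def2-SVP in the gas phase on path 2, 7.9 kcal/mol, and that on path 1, 7.2 kcal/mol, are about the same.

How far apart are the two? The barrier in electronic energy above the separated molecules at ωB97M-V/def2-TZVP//B3LYP-D3(BJ)/def2-SVP in the gas phase of path 1 and that of path 2 lie 0.7 kcal/mol apart, which counts as about the same. Path 1 and path 2 lie too close to name a winner.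

Next, the saddle points themselves. On each path the reacting atoms form a ring of five atoms. To follow the bonds you need one convention: by bond order is meant the Wiberg bond order in the IAO basis, by charge the IAO charge, at B3LYP-D3(BJ)/def2-SVP. Where on the way from reactants to ring does each transition state stand? The transition state is early in both paths.

How evenly do the two forming bonds move? The synchronicity at the transition state of path 1, 0.87, is smaller than that at the transition state of path 2, 0.95. Take path 2 on its own: at the transition state of path 2, C3-C4 and N1-C7 are about equally far along. And the share of bond change, with the charges on the two ends of the three-atom partner? The two paths are about the same in the mean share of their change in bond order that the two forming bonds have made, the charge on C3 and the charge on N1, all at the transition state.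

What about the products, the two rings you drew at the start? The reaction energy in electronic energy between the separate, relaxed molecules of the two sides at ωB97M-V/def2-TZVP//B3LYP-D3(BJ)/def2-SVP in the gas phase on path 2, -69.0 kcal/mol, and that on path 1, -69.1 kcal/mol, are about the same.

One last question for you: how do the barriers read on the method that supplied the geometries? Set the next two beside the earlier pair yourself. Path 2 has a barrier of 4.3 kcal/mol in electronic energy above the separated molecules at B3LYP-D3(BJ)/def2-SVP in the gas phase on path 2. Path 1 has a barrier of 3.3 kcal/mol in electronic energy above the separated molecules at B3LYP-D3(BJ)/def2-SVP in the gas phase on path 1.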